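`C[Si](C)(C)C[C@H:7]1[C:3](=O)[CH:1]=[C:9]1C(F)(F)F`

C7 carries a hydrogen and a trimethylsilylmethyl group. Its neighbour C9 carries the trifluoromethyl group, and C3, the other neighbour of C7, is the carbonyl carbon. C1 carries a hydrogen and lies between C3 and C9, joined to C9 by the drawn ring double bond. The four carbons C1, C3, C7 and C9 make up the ring. The step as drawn is `C[Si](C)(C)C[C@H:7]1[C:3](=O)[CH:1]=[C:9]1C(F)(F)F>>C[Si](C)(C)C/[CH:7]=[C:9](\C(F)(F)F)[CH:1]=[C:3]=O`.

C3-C7 breaks, and no bond forms. C3-C1 rises to a double bond, C9-C7 rises to a double bond, and C1-C9 drops to a single bond. C3 ends up doubly bonded to C1 and to its oxygen, as the central carbon of a ketene. The step drawn here, read from left to right, is an electrocyclic ring opening of a cyclobutenone to a vinylketene.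

From the structures one would expect a ring opening that is thermally accessible but demanding. The forecaster reasoned that the trifluoromethyl group on C9 and the silicon near C7 would leave that basic picture in place. The forecaster reasoned that stretching of C3-C7 and rotation at the ring ends should each be partly complete at the saddle point, so the transition state should be central. The forecaster assumed that bond cleavage and rotation would be coupled into a single motion, so the path should run in one stage.

Now the path itself, with the breaking bond as the one to watch. What follows is electronic energy at B3LYP-D3(BJ)/def2-SVP in the gas phase wherever nothing else is named, with each barrier counted from the minimum at the reactant end of the path. Bond orders are Wiberg bond orders in the IAO basis.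

On the bond C3-C7, at 1% of the stretch of the path in which the bonds change the electronic energy at B3LYP-D3(BJ)/def2-SVP in the gas phase is 9.1 kcal/mol above the minimum at the reactant end of the path, with C3-C7 at 1.66 Å (bond order 0.86).

Stay with C3-C7, the bond that breaks. At 50% of that stretch the energy is 21.5 kcal/mol, with C3-C7 at 2.06 Å (bond order 0.48).

The point at 50% of that stretch is not the path's end: its energy stands 28.1 kcal/mol above the minimum at the product end of the path. The calculation gives a -6.6 kcal/mol reaction energy in electronic energy between the minima at the two ends of the path at B3LYP-D3(BJ)/def2-SVP in the gas phase.

Where does the transition state lie? The transition state comes at 52% of the stretch of the path in which the bonds change.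

How far has C3-C7 come on that stretch? C3-C7 is half changed at 51% of that stretch. The blind forecast that the transition state would be central holds: judged by how far the bond changes have come, the transition state is central.

How high is the saddle point? The climb comes out as a 21.6 kcal/mol barrier in electronic energy above the minimum at the reactant end of the path at B3LYP-D3(BJ)/def2-SVP in the gas phase. Beside it stands a 24.9 kcal/mol barrier in electronic energy above the minimum at the reactant end of the path at ωB97M-V/def2-TZVP//B3LYP-D3(BJ)/def2-SVP in the gas phase. On that height, the blind forecast of 30.0 kcal/mol for the barrier in electronic energy above the minimum at the reactant end of the path at B3LYP-D3(BJ)/def2-SVP in the gas phase was 8.4 kcal/mol too high.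

Concerning the shape of the path, the blind forecast that the path would run in one stage holds: along the path the bonds change in one stage.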